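`CC(C)/[CH:9]=[S+:8]/[O-:7].C[C:6]#[C:2]CC#N`

Five atoms make up the ring in which the bonds change: C9, S8 and O7 on one side, C6 and C2 on the other. The step as drawn is `CC(C)/[CH:9]=[S+:8]/[O-:7].C[C:6]#[C:2]CC#N>>CC(C)[C@@H:9]1[S:8][O:7][C:6](C)=[C:2]1CC#N`. The step drawn here, read from left to right, is a 1,3-dipolar cycloaddition of a sulfine (a thiocarbonyl oxide) to an alkyne. This sulfine has two forms, and this step starts from the one with the larger group on carbon across from the oxygen; its barrier and reaction energy count from that form alone.

Read the left side atom by atom. In `CC(C)/[CH:9]=[S+:8]/[O-:7]`, C9 carries one hydrogen and an isopropyl group and is drawn with a double bond to S8. S8 bears a formal positive charge, and O7, bonded to S8 alone, a formal negative charge. In `C[C:6]#[C:2]CC#N`, C6 and C2 are the two carbons of the triple bond: C6 bears a methyl group, and C2 bears a methylene that leads on to the cyano group. On the right stands `C[C:6]1=[C:2](CC#N)[C@H:9](C(C)C)[S:8][O:7]1`, a ring of five atoms. Walking round it, C9 is bonded to S8, S8 to O7, O7 to C6, C6 to C2, and C2 back to C9.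

Two bonds form, C9-C2 and O7-C6. C9 and O7, the two ends of the chain of three atoms, each take one carbon of the triple bond. C9-S8 drops to a single bond, and C2-C6 goes from a triple bond to a double bond in the drawing.

The setting, unless another is named: electronic energy, B3LYP-D3(BJ)/def2-SVP, the gas phase, with a barrier measured from the complex of the two partners. The bond orders are of Wiberg's kind, in the IAO basis and the charges are IAO charges. Two gaps are the ones to watch, C9 to C2 and O7 to C6. At 1% of the stretch of the path in which the bonds change, the electronic energy at B3LYP-D3(BJ)/def2-SVP in the gas phase is 13.3 kcal/mol above the complex of the two partners, with C9-C2 at 2.68 Å (bond order 0.06), O7-C6 at 2.60 Å (0.05).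

Where does the transition state lie? The transition state is reached at 38% of the stretch of the path in which the bonds change. By bond order, how far have the two forming bonds come at the transition state? The two forming bonds have made 29% of their change in bond order at the transition state, on average: by that measure (under 40% early, over 60% late) it is early; where it lies on the way, in per cent of the stretch, is another measure. Along the path the bonds change in one stage. How high is the climb to it? The calculation gives a barrier of 20.9 kcal/mol at B3LYP-D3(BJ)/def2-SVP in the gas phase, in electronic energy, above the complex of the two partners. Beside that stands a barrier of 27.5 kcal/mol at ωB97M-V/def2-TZVP//B3LYP-D3(BJ)/def2-SVP in the gas phase, in electronic energy, above the complex of the two partners.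

The same two gaps, C9 to C2 and O7 to C6, are the ones to read at this point. At 38% of the stretch of the path in which the bonds change, the electronic energy at B3LYP-D3(BJ)/def2-SVP in the gas phase is 20.9 kcal/mol above the complex of the two partners, with C9-C2 at 2.25 Å (bond order 0.33), O7-C6 at 2.19 Å (0.27). The point at 38% of that stretch is not the path's end: its energy stands 76.9 kcal/mol above the minimum at the product end of the path. The step comes with a -56.0 kcal/mol reaction energy at B3LYP-D3(BJ)/def2-SVP in the gas phase, in electronic energy, between the minima at the two ends of the path. Oxidised sulfur needs a larger basis than def2-SVP. This step's reaction energy is better taken from ωB97M-V/def2-TZVP, which on the same geometries gives -47.6 kcal/mol.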